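`[CoH:6]<-1(<-[P:4](C)(C)c2ccccc2)(<-[C-]#[O+])(<-[C-:2]#[O+])<-[CH:1](Cn2c(-c3ccccc3)cs/c2=N/N=C/c2cccs2)=[CH2:5]1`

Begin with what stays put: on both sides of this step the thiazoline ring, with its phenyl group and its thiophene-tipped hydrazone chain, hangs from C1 by a methylene. Here is the step: `[CoH:6]<-1(<-[P:4](C)(C)c2ccccc2)(<-[C-]#[O+])(<-[C-:2]#[O+])<-[CH:1](Cn2c(-c3ccccc3)cs/c2=N/N=C/c2cccs2)=[CH2:5]1>>[Co:6](<-[C-]#[O+])(<-[C-:2]#[O+])(<-[P:4](C)(C)c1ccccc1)[C@H:1](Cn1c(cs/c1=N/N=C/c1sccc1)-c1ccccc1)[CH3:5]`. Arrows mark ligand atoms that lend electrons to the metal, and arrows from neighbouring carbons stand for one side-on hold. What sits on the metal? The ligands of Co6 at the start include dimethylphenylphosphine and two carbon monoxide ligands, with the alkene C1-C5 and H6 beside them. The step is an insertion of an alkene into a cobalt-hydrogen bond that gives the branched alkyl. C5-H6 forms while Co6-H6 and Co6-C5 turn into an agostic contact. Though it is not drawn, at the end H6 and C5 are still held by Co6, an agostic contact. The neural network potential OrbMol v2 supplied the coordinates and energies; OrbMol v2 approximates ωB97M-V/def2-TZVPD, and a small network trained at that level on like steps corrected energies and geometries alike. All three points were calculated with paired spins, as a singlet. The alkene starts turned across the bond from Co6 to H6 and has not fully lined up at the transition state. On Co6, P4 starts beside H6, and at the end it still stands beside H6.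

The forecaster was given the drawing, the kind of step, the method and a note on the starting form, and no number. The forecaster judged the metal richer in electrons than its all-carbonyl relative, because the phosphine donates more strongly than a carbon monoxide, and it reasoned that stronger back-donation would hold the alkene more firmly and raise the barrier slightly. It still expected the remaining carbonyls to keep the metal poor enough in electrons for H6 to move over readily. It reasoned that H6 had to reach the unhindered C5 while Co6 kept C1, which would press the substituted carbon against the other ligands and add strain. It also folded in the cost of turning the alkene about its axis, which gives up some back-bonding. The forecaster held hydride migration on cobalt to be easy, perhaps helped by an agostic contact, and settled on a moderate barrier. It pictured a tight saddle point resembling the agostic alkyl, with Co6-H6 only slightly stretched and C5-H6 still long, as it took the step to be nearly thermoneutral.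

What did the calculation find? The zero is the starting minimum, in gas-phase electronic energy. The path climbs to a saddle point 11.1 kcal/mol above the start. The path began from a single starting conformer. The forecast of 12.5 kcal/mol for the barrier was 1.4 kcal/mol too high. End minus start is -0.8 kcal/mol, too little to call one the lower. The electronic energies include no zero-point energy, while a hydrogen moves in this step. And the forming bond? C5-H6 passes from 1.66 Å at the saddle to 1.16 Å in the product form. The forecast of 1.70 Å for C5-H6 at the saddle ended up 0.04 Å too long. And the hydrogen on the metal? At the transition state Co6-H6 stands at 1.49 Å; it is 1.47 Å in the reactant form and 1.76 Å in the product form. The guess for Co6-H6 at the transition state, 1.50 Å, turned out 0.01 Å too long. Co6-C5 goes from 2.05 Å in the reactant form to 2.08 Å in the transition state and to 2.21 Å in the product form. C1-C5 passes from 1.40 Å through 1.41 Å at the saddle point to 1.50 Å, and at the saddle point Co6-C1 is 2.03 Å, in the product form 1.95 Å. Co6-P4 is 2.17 Å in the reactant form, 2.20 Å at the saddle point and 2.23 Å in the product form, and Co6-C2 runs from 1.80 Å through 1.77 Å at the transition state to 1.75 Å. Forms with the ligands rearranged were not computed, and no other reactive group of the molecule was tried. The earlier and later steps of the cycle were left out. The drawing fixed which carbon ends on cobalt, and the calculation did not choose it.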